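Student: In `CC(=O)[CH:9]=[N+:4]=[N-:3].COC[C:8](C)=[CH2:6]>>COC[C@:8]1(C)[N:3]=[N:4][C@@H:9](C(C)=O)[CH2:6]1`, which bonds have to be made and which broken?

Tutor: C9-C6 and N3-C8 are the two new bonds, and no atom leaves its partner: C9-N4 drops to a single bond, and C6-C8 drops to a single bond. As drawn, from left to right, this step is a 1,3-dipolar cycloaddition of a diazo compound to an alkene. On the left stands a diazo ketone. Its C9 carries one hydrogen and an acetyl group and is doubly bonded to N4, which is doubly bonded to the terminal N3; N4 bears a formal positive charge and N3 a formal negative charge. The partner is an alkene whose terminal methylene carbon, C6, is doubly bonded to C8, and C8 carries a methyl group and a methoxymethyl group. On the right stands a single molecule with no formal charges: a five-membered ring holding two neighbouring nitrogen atoms joined by a double bond. The ring runs N3, N4, C9, C6, C8 and back to N3. In it, C6 is a methylene between C9 and C8, and C8 has four neighbours other than hydrogen: N3, C6, the methyl carbon and the methoxymethyl carbon. The product is drawn with a defined configuration at both C8 and C9.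

Reaction energies are differences between the separate, relaxed molecules of the two sides; one set of geometries, optimised at B3LYP-D3(BJ)/def2-SVP, serves both levels; all energies are electronic energies in the gas phase. From B3LYP/def2-SVP to B3LYP-D3(BJ)/def2-SVP this step's reaction energy goes from -23.4 kcal/mol to -29.9 kcal/mol; the shift is -6.5 kcal/mol. For this class (719 counted steps), shifts run from -9.7 kcal/mol to -6.3 kcal/mol in eight cases of ten, with a median of -7.8 kcal/mol; among those counted, this step lies inside that span. Given a further step of the class, the estimate of the reaction energy at B3LYP-D3(BJ)/def2-SVP is the value at B3LYP/def2-SVP less 7.8 kcal/mol, with a margin of 1.9 kcal/mol, as far as that span reaches from the median; the margin tells how well the one level can stand in for the other in this class, not how accurate either is. Worked on this step, -23.4 kcal/mol less 7.8 kcal/mol makes -31.2 kcal/mol, where B3LYP-D3(BJ)/def2-SVP gives -29.9 kcal/mol, a gap of 1.3 kcal/mol, inside the margin.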